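Read from the left of `COC(=O)C[NH2+:1][BH3-:4].C[N:2]=[CH2:8]>>COC(=O)C[NH:1][BH2:4].C[NH:2][CH3:8]`, N1 bears a methylene group carrying a methyl ester, and B4, bonded to N1, bears three hydrogens, H4 among them. As drawn, from left to right, this step is a transfer of two hydrogens from an amine borane to an imine. In the amine borane, N1 also carries two hydrogens, H1 among them, and the drawing gives N1 a formal positive charge and B4 a formal negative charge. In the imine, N2 bears a methyl group and is doubly bonded to C8, a methylene end with two hydrogens of its own. The hydrogen on nitrogen and the hydrogen on boron go to different atoms of the imine: H1-N1 breaks and H1-N2 forms, while B4-H4 breaks and H4-C8 forms. C8-N2 drops to a single bond. In `C[NH:2][CH3:8]`, N2 now bears a hydrogen and C8 has become a methyl group; in `[BH2:4][NH:1]CC(=O)OC`, N1 has one hydrogen, B4 has two, and neither atom has a formal charge. Both barriers are electronic energies in the gas phase, counted from the separated molecules, on geometries from B3LYP-D3(BJ)/def2-SVP. -5.7 kcal/mol: by so much this step's barrier moves from B3LYP/def2-SVP, 10.9 kcal/mol, to B3LYP-D3(BJ)/def2-SVP, 5.2 kcal/mol. Eight of ten of the 122 steps of its class computed alike show a move between -8.3 kcal/mol and -5.9 kcal/mol, with a median of -7.3 kcal/mol: this step lies over the upper end of that span. The barrier at B3LYP/def2-SVP with the class's median added came within 1.4 kcal/mol of the barrier at B3LYP-D3(BJ)/def2-SVP in eight of ten or more of these steps: allow for as much on a next step of the class. If nothing is added, this step's barrier at B3LYP/def2-SVP is 5.7 kcal/mol off the one at B3LYP-D3(BJ)/def2-SVP; after the median is added the sum, 3.6 kcal/mol, stands 1.6 kcal/mol away, outside the allowance. This step is one of the 122 steps counted. On the same geometries the more reliable ωB97M-V/def2-TZVP gives this step a barrier of 13.5 kcal/mol.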